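`Clc1ccccc1[C:3]1=[CH:9][C:10](=[O:4])[C:5](=[O:2])[O:7]1`

Take the bonds O7-C5 and C5-C10 and keep your eye on them in this reaction: `Clc1ccccc1[C:3]1=[CH:9][C:10](=[O:4])[C:5](=[O:2])[O:7]1>>Clc1ccccc1[C:3]([CH:9]=[C:10]=[O:4])=[O:7].[C-:5]#[O+:2]`. The step drawn here, read from left to right, is a loss of carbon monoxide from a furan-2,3-dione to an alpha-oxoketene. What are you looking at on the left? A five-membered ring of C3, C9, C10, C5 and O7. O7 is the ring oxygen, bonded to C3 and to C5. C5 and C10 are neighbouring ring carbons, and each carries a carbonyl oxygen: O2 on C5, O4 on C10. C9 bears the one hydrogen of the ring and is double-bonded to C3. C3 carries the aryl group, a benzene ring with a chlorine on the carbon next to the one attached to C3. That aryl group and its chlorine stand as drawn on both sides.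

Now those two bonds. Both O7-C5 and C5-C10 break, and both end at C5. What does that leave C5 with? O2 alone: the pair is set free as carbon monoxide, and C5-O2 rises to a triple bond. No bond forms between atoms that were apart, and the ring is gone. What becomes of the two broken ends? O7 now hangs on C3 alone, and O7-C3 rises to a double bond, a new ketone carbonyl. At the other end, C10 has lost its link to C5, C10-C9 rises to a double bond, and C9-C3 drops to a single bond. The product is an open chain in which C10 bears double bonds to both C9 and O4, the new ketene unit. B3LYP-D3(BJ)/def2-SVP, gas phase, for energies, geometries and harmonic frequencies alike; in this class one molecule passes through the saddle point, and both barriers count from the reactant at its lowest located minimum. Added here is the change in zero-point energy, the energy that a molecule's vibrations keep even at absolute zero. 29.3 kcal/mol in electronic energy, 26.4 kcal/mol with zero-point energy: a correction of -2.9 kcal/mol. 313 reactions counted for the class: a median correction of -2.8 kcal/mol, four in five between -3.0 kcal/mol and -2.5 kcal/mol. Among these reactions a correction of -2.8 kcal/mol brought the electronic barrier to the one with zero-point energy, within a margin of 0.3 kcal/mol, in at least four cases in five. Here: 26.5 kcal/mol with the median correction, 26.4 kcal/mol by the calculation: 0.1 kcal/mol apart, inside the margin.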